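`N#CC[C@:9]1([F:1])[N:8]=[N:2]1`

Two groups sit on the reacting carbon C9 as drawn, fluorine F1 and a methylene carbon that bears the cyano group: `N#CC[C@:9]1([F:1])[N:8]=[N:2]1>>N#CC[C:9][F:1].[N:8]#[N:2]`. As drawn, from left to right, this step is a loss of dinitrogen from a diazirine to a carbene. The reactant `N#CC[C:9]1([F:1])[N:8]=[N:2]1` is a single molecule built on a three-membered ring of C9, N8 and N2, and the two nitrogen atoms of that ring share a double bond. C9 is the only carbon in the ring and has four bonds in the reactant. The product side holds two molecules. One is dinitrogen, `[N:8]#[N:2]`, made up of N8 and N2 alone. The other is the carbene `N#CC[C:9][F:1]`, an open chain in which C9 has two bonds. Two bonds are gone on the product side, C9-N8 and C9-N2, and the ring is gone with them. N8-N2 rises to a triple bond. No pair of atoms that stand unbonded in the reactant is bonded on the product side. Energies, geometries and harmonic frequencies alike come from B3LYP-D3(BJ)/def2-SVP, gas phase; throughout this class one molecule becomes two; a reaction energy here is the product side's energy less the reactant side's, taken between the separate, relaxed molecules of the two sides; free energies are for ideal gases at 298.15 K, each species at 1 atm. This step's reaction energy is 12.1 kcal/mol in electronic energy and -2.3 kcal/mol in free energy: a correction of -14.4 kcal/mol. -11.5 kcal/mol is the entropy term by itself: splitting one molecule into two trades vibration for translation and rotation; the remaining -2.9 kcal/mol of the correction comes from zero-point energy and thermal enthalpy. Leaving the class aside and counting all 8,144 computed steps in which one molecule becomes two, none larger than 24 non-hydrogen atoms, the median of the corrections is -15.1 kcal/mol and four in five fall between -17.1 kcal/mol and -13.3 kcal/mol; a step of an unknown class can go by this: take 15.1 kcal/mol off its electronic reaction energy, give or take 2.0 kcal/mol. That margin comes from the steps counted, most of which lose a small molecule, and does not hold for every class: many steps that split a molecule take off about 18 kcal/mol. Counting this class alone, 107 steps give a median correction of -14.3 kcal/mol, four in five between -14.8 kcal/mol and -12.9 kcal/mol; this step's own correction lies inside that range. Knowing the class sharpens the estimate: take 14.3 kcal/mol off the electronic reaction energy of a further step to reach the one in free energy, margin 1.4 kcal/mol, as far as that range reaches from the median; it is the correction's spread that the margin measures: how accurate the reaction energy is at this level is another matter. The coarser rule, worked on this step, gives -3.0 kcal/mol where the calculation has -2.3 kcal/mol: 0.7 kcal/mol apart, inside the coarser rule's margin of 2.0 kcal/mol. The class's rule yields 12.1 kcal/mol less 14.3 kcal/mol, that is -2.2 kcal/mol, and leaves 0.1 kcal/mol to the computed -2.3 kcal/mol: inside the class's margin of 1.4 kcal/mol; of the two the class's rule lands nearer. With the geometries unchanged, a better level, ωB97M-V/def2-TZVP, gives this step an electronic reaction energy of +5.9 kcal/mol.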